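Start with the two molecules as drawn. The aldehyde `C[CH:8]=O` carries on C8 a methyl group, a doubly bonded oxygen and the hydrogen H8. The partner `O/[N:2]=[N:3]\O` has a double bond between N2 and N3, and each of these nitrogens bears one hydroxyl group. The product is `C[C:8](=O)[N:2](O)[NH:3]O`.

Which bonds have to change? C8-H8 breaks. H8-N3 forms, and C8-N2 forms. N3-N2 drops to a single bond. The four reacting atoms C8, H8, N3 and N2 make a ring of four atoms at the transition state.

What would one expect from the structures alone? The forecaster reasoned that nothing leaves as a fragment and that all the bonds rearrange through a single saddle point, so it expected a path in one stage. It reasoned that electrons moving around so small a ring at once should be costly. It thought that the acyl carbon should be a good partner for nitrogen, so it expected a high barrier yet one below the hardest cases of this kind. The forecaster argued that hydrogen is the light and mobile atom and that nitrogen binds it strongly, so it expected H8-N3 to change before C8-H8. The forecaster assumed that the step gives off energy, so it expected a transition state about midway.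

Two conventions are needed for the walk along the path. For the energies, unless something else is named, an energy here is an electronic energy at B3LYP-D3(BJ)/def2-SVP in the gas phase, and a barrier is counted from the complex of the two partners. For the bonds, bond orders are Wiberg bond orders in the IAO basis and charges are IAO charges.

Where do the four atoms stand near the reactant end? Look at the two contacts to nitrogen and at the bond from carbon to hydrogen: at 5% of the stretch of the path in which the bonds change the electronic energy at B3LYP-D3(BJ)/def2-SVP in the gas phase is 38.8 kcal/mol above the complex of the two partners, with H8-N3 at 2.06 Å (bond order 0.01), C8-N2 at 2.03 Å (0.17), C8-H8 at 1.12 Å (0.88).

How many stages does the path have? The blind forecast that the path would run in one stage holds: the path runs in one stage.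

How high is the top? The path's own level yields a barrier in electronic energy above the complex of the two partners at B3LYP-D3(BJ)/def2-SVP in the gas phase that comes to 79.3 kcal/mol. On the same geometries the second level has a barrier in electronic energy above the complex of the two partners at ωB97M-V/def2-TZVP//B3LYP-D3(BJ)/def2-SVP in the gas phase that comes to 82.7 kcal/mol. As for the height, the blind forecast of 40.0 kcal/mol for the barrier in electronic energy above the complex of the two partners at B3LYP-D3(BJ)/def2-SVP in the gas phase came out 39.3 kcal/mol too low.

Where on the path does this top lie? In the calculation, the transition state lies at 47% of the stretch of the path in which the bonds change. The blind forecast that the transition state would be central holds: judged by how far the bond changes have come, the transition state is central.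

Which bond has come how far at that place? For the bond from carbon to nitrogen, C8-N2 is further along than H8-N3 at the transition state. Set beside the bond that gives up the hydrogen, at the transition state, C8-H8 is less advanced than C8-N2.

Now the sequence of the hydrogen's two bonds. The blind forecast that H8-N3 would change before C8-H8 along the path stays open: the calculation does not settle it.

What remains is the product end, where the same three distances are worth a look once again: at 100% of the stretch of the path in which the bonds change the electronic energy at B3LYP-D3(BJ)/def2-SVP in the gas phase is 27.2 kcal/mol above the complex of the two partners, with H8-N3 at 1.03 Å (bond order 0.91), C8-N2 at 1.45 Å (0.95), C8-H8 at 2.15 Å (0.01).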